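`[H]/[N:3]=[N:6]/[CH:1](N)[C:4](=O)OO`

The carbon C1 of `[H]/[N:3]=[N:6]/[CH:1](N)[C:4](=O)OO` carries an amino group and one hydrogen, and its two remaining bonds go to N6 and to C4. N6 is the inner atom of a nitrogen-nitrogen double bond; its partner N3 is the terminal atom of that unit and bears one hydrogen. C4 is the carbon of a peroxy acid group: it holds a doubly bonded oxygen and a second oxygen that leads through an oxygen-oxygen bond to a terminal hydroxyl group. Both this reactant and the product, `N/[CH:1]=[N:6]/[NH:3][C:4](=O)OO`, are open chains with no formal charge. Its class: steps of two public data sets, computed anew, in which bonds between the same elements form, break and change their order in the same pattern. Set side by side, the two structures differ in four bonds among the atoms C1, C4, N3 and N6. N3-C4 forms and C4-C1 breaks, so C4 leaves C1 and attaches to N3, taking its carbonyl oxygen and its peroxy chain with it. C1 and N3 are both bonded to N6, which places the old and the new attachment point of C4 on either side of that nitrogen. In the same step, C1-N6 rises to a double bond and N3-N6 drops to a single bond. New in the product are the bond N3-C4 and the double bond at C1: N3 now bears its hydrogen and C4, and C1 bears its amino group, its hydrogen and the double bond to N6. The oxygen-oxygen bond and the amino group appear unchanged on both sides. At the saddle point the reacting atoms C1, N6, N3 and C4 form a ring of four atoms. Gas phase, electronic energies, barriers from the minimum at the reactant end of the path; the geometries come from B3LYP-D3(BJ)/def2-SVP. From B3LYP/def2-SVP to B3LYP-D3(BJ)/def2-SVP this step's barrier goes from 45.7 kcal/mol to 46.1 kcal/mol: by +0.4 kcal/mol. Over 30 steps of the class, computed alike, that change has a median of -0.5 kcal/mol; its middle eight tenths run from -1.1 kcal/mol to +0.3 kcal/mol: this step lies over the upper end of that span. A small median move, -0.5 kcal/mol: what counts on a next step of this class computed alike is the allowance, 0.8 kcal/mol around the barrier at B3LYP/def2-SVP with the median added: it held in eight of ten or more of these steps. On this step itself 45.7 kcal/mol with the median added gives 45.2 kcal/mol, 0.9 kcal/mol from the 46.1 kcal/mol at B3LYP-D3(BJ)/def2-SVP: outside that allowance; with nothing added the two barriers lie 0.4 kcal/mol apart; this step is itself among the 30 steps counted.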